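`CC(C)C[C@H:1]1[CH:2]=[CH:9][CH2:7][S@:4](=O)[O:6]1`

The bonds that have to break are C7-S4 and C1-O6, and the drawing to read them from is `CC(C)C[C@H:1]1[CH:2]=[CH:9][CH2:7][S@:4](=O)[O:6]1>>CC(C)C/[CH:1]=[CH:2]\[CH:9]=[CH2:7].O=[S:4]=[O:6]`. The step drawn here, read from left to right, is a retro-hetero-Diels-Alder loss of sulfur dioxide from a sultine to a diene. The left side is one molecule, a ring of six atoms: C1, C2, C9, C7, S4 and O6 in that order, closing back on C1. C1 is a ring carbon bearing one hydrogen and an isobutyl group, and it is bonded to O6. C2 and C9 are joined by the ring's carbon-carbon double bond. C7 is a methylene group between C9 and S4. S4 carries a second oxygen, doubly bound, beside its ring bonds to C7 and O6. The right side is two molecules. One is the open-chain diene `[CH2:7]=[CH:9]/[CH:2]=[CH:1]\CC(C)C`, with C7 as its methylene end and the isobutyl group on C1. The other is sulfur dioxide, `O=[S:4]=[O:6]`, which holds S4, O6 and the oxygen that S4 already carried. No pair of atoms is newly joined on the product side. C7-C9 rises to a double bond. C2-C1 rises to a double bond as well. C9-C2 drops to a single bond. O6-S4 rises to a double bond. C1 and S4 are stereocentres in the drawing, and on the right the C1-C2 double bond is drawn Z. Only the level of the energy changes: the geometries are those of B3LYP-D3(BJ)/def2-SVP; by reaction energy is meant the difference between the separate, relaxed molecules of the two sides; all energies are electronic energies in the gas phase. For this step the calculation gives a reaction energy of 13.6 kcal/mol at B3LYP-D3(BJ)/def2-SVP and of 3.4 kcal/mol at B3LYP-D3(BJ)/def2-TZVP, a shift of -10.2 kcal/mol. Within the class, over 326 counted steps, the same change of level shifts the reaction energy by -10.8 kcal/mol in the median, by -11.6 kcal/mol to -10.1 kcal/mol in eight of ten; this step is among those counted and lies inside that span. On a further step of the class, the reaction energy at B3LYP-D3(BJ)/def2-TZVP is estimated as the one at B3LYP-D3(BJ)/def2-SVP less 10.8 kcal/mol, usually to within 0.8 kcal/mol (how far the span above reaches from its median); the margin is on the shift between the two levels alone, not on how accurate either level is. Applied to this step, the rule turns 13.6 kcal/mol into 2.8 kcal/mol (less 10.8 kcal/mol), against 3.4 kcal/mol at B3LYP-D3(BJ)/def2-TZVP; the difference, 0.6 kcal/mol, is inside the margin.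

How often such an estimate holds was counted on some computed cases of the class; for further cases it may hold less often.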